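`C=C[C:2]#[N+:8][O-:3].COC[C:1]#[N:5]`

The question: what does exchanging one group on C2 do to the ring-forming addition of a nitrile oxide to the nitrile `COC[C:1]#[N:5]`, in its barrier and at its transition state?

The single change is the group on C2: the vinyl member starts from `C=C[C:2]#[N+:8][O-:3]` and the chloro member from `[O-:3][N+:8]#[C:2]Cl`, and the nitrile partner is identical in both. In the vinyl member C2 carries a carbon of the vinyl group, and in the chloro member it carries chlorine. C2 is triply bonded to N8, and N8 carries O3, with a formal plus charge on N8 and a formal minus charge on O3. In the partner, C1 is triply bonded to N5 and carries the methoxymethyl group. The reaction of the vinyl member is drawn as `C=C[C:2]#[N+:8][O-:3].COC[C:1]#[N:5]>>C=C[c:2]1[n:8][o:3][c:1](COC)[n:5]1`. The chloro member gives `COC[c:1]1[n:5][c:2](Cl)[n:8][o:3]1`. Each product has a ring of five atoms, running C2, N8, O3, C1, N5 and back to C2.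

Two bonds form, C2-N5 and O3-C1. The varied group therefore sits directly on an atom that gains a bond. The other new bond, O3-C1, joins two atoms that are drawn alike in both members.

What does the change do to the barrier? How does it show at the transition state, in C2-N5, in O3-C1 and in the charge on C2? Where does each step end?

Energies are given in electronic energy at ωB97M-V/def2-TZVP//B3LYP-D3(BJ)/def2-SVP in the gas phase, unless something else is named, and a barrier is counted from the separated molecules. Across this pair, going from the vinyl member to the chloro member lowers the barrier in electronic energy above the separated molecules at ωB97M-V/def2-TZVP//B3LYP-D3(BJ)/def2-SVP in the gas phase by 1.9 kcal/mol, from 10.6 kcal/mol to 8.7 kcal/mol.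

Next comes the transition state of each member, where the reacting atoms form a ring of five atoms. The charges are IAO charges and the bond orders are of Wiberg's kind, in the IAO basis, at B3LYP-D3(BJ)/def2-SVP. The transition state is early in both members. The bond to ask about now is C2-N5, formed at the atom that bears the varied group. Then comes O3-C1. How far have these two bonds come in each member, and what charge do the other reacting atoms carry? The two members are about the same in the mean share of their change in bond order that the two forming bonds have made, the charge on O3, the charge on N5, the charge on C1 and the synchronicity, all at the transition state.

That leaves the atom that carries the group. The charge on C2 at the transition state of the vinyl member, 0.13 e, is more positive than that at the transition state of the chloro member, 0.02 e.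

Where does each step end, once the ring is closed? The reaction energy in electronic energy between the separate, relaxed molecules of the two sides at ωB97M-V/def2-TZVP//B3LYP-D3(BJ)/def2-SVP in the gas phase for the vinyl member, -59.9 kcal/mol, is higher than that for the chloro member, -68.3 kcal/mol.

One last look goes to the barriers on the geometry's own footing: the barrier in electronic energy above the separated molecules at B3LYP-D3(BJ)/def2-SVP in the gas phase for the vinyl member, 7.3 kcal/mol, is higher than that for the chloro member, 5.4 kcal/mol.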